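`[CH2:9]=[S+:3][O-:5].C[C:2](C)=[CH:7]c1ncco1>>C[C:2]1(C)[O:5][S:3][CH2:9][C@@H:7]1c1ncco1`

`[CH2:9]=[S+:3][O-:5].C[C:2](C)=[CH:7]C(F)(F)F>>C[C:2]1(C)[O:5][S:3][CH2:9][C@@H:7]1C(F)(F)F`

The two reactions drawn here belong to one class: read from left to right, each is a 1,3-dipolar cycloaddition of a sulfine (a thiocarbonyl oxide) to an alkene.

One change separates the two structures: the group on C7. In the oxazol-2-yl member it is an oxazol-2-yl ring, five atoms with one oxygen, one nitrogen and three carbons, bonded through the carbon that lies between the oxygen and the nitrogen. In the trifluoromethyl member it is a carbon carrying three fluorines. Either way the group is bonded directly to C7, an atom that takes on a new bond, and none of the group's own atoms takes part in the bond changes as drawn. The sulfine is identical in both members: methylene carbon C9 is double-bonded to S3, which has the formal positive charge, and O5 on S3 has the formal negative charge. In the alkene, C2 carries two methyl groups and is double-bonded to C7, which has one hydrogen besides the varied group. In both members two bonds form, C9-C7 and O5-C2. C9-S3 drops to a single bond, and so does C7-C2. Each product is an uncharged five-membered ring running C2, O5, S3, C9, C7 and back to C2, with the two methyl groups on C2 and the varied group on C7.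

Both members' barriers are counted from the separated molecules; a gap is called only where it is larger than 1.0 kcal/mol; the kind of energy and the level stay the same throughout: electronic energy, at B3LYP-D3(BJ)/def2-SVP; both media use one set of geometries, optimised in the gas phase.

The oxazol-2-yl member's barrier stands at 8.6 kcal/mol and the trifluoromethyl member's at 5.9 kcal/mol in the gas phase, a gap of 2.7 kcal/mol with the trifluoromethyl member as the lower.

In a conductor-like polarizable continuum model of acetonitrile one finds a barrier of 10.9 kcal/mol for the oxazol-2-yl member and of 8.7 kcal/mol for the trifluoromethyl member; the gap is 2.2 kcal/mol, and the lower barrier is the trifluoromethyl member's.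

Between the gas phase and the conductor-like model of acetonitrile the two barriers move by +2.3 kcal/mol (the oxazol-2-yl member) and +2.8 kcal/mol (the trifluoromethyl member): the gap (the trifluoromethyl member's barrier less the oxazol-2-yl member's) goes from -2.7 kcal/mol to -2.2 kcal/mol and so moves by 0.5 kcal/mol.

Across 436 counted pairs of 356 reactions in this class, the sizes of the moves have these medians: 2.2 kcal/mol for a barrier, 0.7 kcal/mol for a gap; for eight of ten gaps the move is 1.1 kcal/mol or less; where the gap is called in the gas phase, in 297 pairs, the order holds in the conductor-like model of acetonitrile in 252, turns in none and is too close to call in 45; this pair is among those counted.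

Turning to a further pair of the class, the gap in the gas phase carries over to the conductor-like model of acetonitrile as it is, within 1.1 kcal/mol in eight cases of ten; a barrier by itself moves by 2.2 kcal/mol in the median, at least twice as far as a gap (0.7 kcal/mol); these numbers are on the change of medium alone, not on how true the continuum model is.

This pair's own move of the gap, 0.5 kcal/mol, lies within the 1.1 kcal/mol that covers eight cases of ten; the trifluoromethyl member has the lower barrier in the gas phase and in the conductor-like model of acetonitrile alike: the order holds.

How often such an estimate holds was counted on some computed cases of the class; for further cases it may hold less often.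

Oxidised sulfur needs a larger basis than def2-SVP. Outside that comparison, on the same geometries, the more reliable ωB97M-V/def2-TZVP gives gas-phase barriers of 18.5 kcal/mol for the oxazol-2-yl member and 17.3 kcal/mol for the trifluoromethyl member. In acetonitrile, by the same solvent shifts as above, they become 20.8 kcal/mol for the oxazol-2-yl member and 20.1 kcal/mol for the trifluoromethyl member, so there the two barriers are too close to rank.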